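How high is the barrier when this chlorinated ketene adds to this aldehyde, and how much does that number depend on the level of theory?

Let us start with the drawing: `O=[C:2]=[CH:8]Cl.C[Si](C)(C)CC[CH:9]=[O:6]>>C[Si](C)(C)CC[C@H:9]1[C@H:8](Cl)[C:2](=O)[O:6]1`. C8 of the ketene carries a chlorine and a hydrogen, and its neighbour C2 carries the ketene oxygen. C9 is the aldehyde carbon. It carries a hydrogen and a two-carbon chain ending at the trimethylsilyl group, and O6 is its oxygen. Two bonds form, C8-C9 and C2-O6. C8-C2 drops to a single bond, and so does C9-O6. The product as drawn holds a four-membered ring of three carbons and one oxygen, with the chlorine and the chain on neighbouring ring carbons.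

Now the questions. How high is the saddle point above the two separate molecules? What is the energy difference between the two sides of the step? And how far do these two numbers differ from one level to another?

The saddle point and the minima on both sides were optimised at B3LYP-D3(BJ)/def2-SVP in gas phase, and every other level here is a single point on those geometries. The level is B3LYP-D3(BJ)/def2-SVP in the gas phase and the energies are given in electronic energy, unless something else is named; a barrier is counted from the separated molecules.

The calculation finds a barrier of 11.9 kcal/mol in electronic energy above the separated molecules at B3LYP-D3(BJ)/def2-SVP in the gas phase. The step as a whole has a reaction energy in electronic energy between the separate, relaxed molecules of the two sides at B3LYP-D3(BJ)/def2-SVP in the gas phase that comes to -36.8 kcal/mol.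

What happens when the basis set alone is exchanged? The next level is B3LYP-D3(BJ)/def2-TZVP, with a barrier of 14.4 kcal/mol in electronic energy above the separated molecules at B3LYP-D3(BJ)/def2-TZVP//B3LYP-D3(BJ)/def2-SVP in the gas phase. Put as a shift, going from B3LYP-D3(BJ)/def2-SVP to B3LYP-D3(BJ)/def2-TZVP//B3LYP-D3(BJ)/def2-SVP, in electronic energy in the gas phase, raises the barrier, counted from the separated molecules, by 2.5 kcal/mol. For the whole step we now have a reaction energy in electronic energy between the separate, relaxed molecules of the two sides at B3LYP-D3(BJ)/def2-TZVP//B3LYP-D3(BJ)/def2-SVP in the gas phase that comes to -32.7 kcal/mol.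

And with a different functional on each of those two basis sets? Take PBE0-D3(BJ)/def2-SVP to begin with, which gives a barrier of 9.9 kcal/mol in electronic energy above the separated molecules at PBE0-D3(BJ)/def2-SVP//B3LYP-D3(BJ)/def2-SVP in the gas phase. As a shift, going from B3LYP-D3(BJ)/def2-SVP to PBE0-D3(BJ)/def2-SVP//B3LYP-D3(BJ)/def2-SVP, in electronic energy in the gas phase, lowers the barrier, counted from the separated molecules, by 2.1 kcal/mol. The two sides of the step then differ by a reaction energy in electronic energy between the separate, relaxed molecules of the two sides at PBE0-D3(BJ)/def2-SVP//B3LYP-D3(BJ)/def2-SVP in the gas phase that comes to -44.9 kcal/mol.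

Its partner is PBE0-D3(BJ)/def2-TZVP, which gives a barrier of 11.2 kcal/mol in electronic energy above the separated molecules at PBE0-D3(BJ)/def2-TZVP//B3LYP-D3(BJ)/def2-SVP in the gas phase. Here, going from B3LYP-D3(BJ)/def2-SVP to PBE0-D3(BJ)/def2-TZVP//B3LYP-D3(BJ)/def2-SVP, in electronic energy in the gas phase, moves the barrier, counted from the separated molecules, by 0.7 kcal/mol, which counts as about the same. The whole step comes out with a reaction energy in electronic energy between the separate, relaxed molecules of the two sides at PBE0-D3(BJ)/def2-TZVP//B3LYP-D3(BJ)/def2-SVP in the gas phase that comes to -42.2 kcal/mol.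

Two levels remain, and they share a basis set. The first is M06-2X/6-311+G(d,p), with a barrier of 17.0 kcal/mol in electronic energy above the separated molecules at M06-2X/6-311+G(d,p)//B3LYP-D3(BJ)/def2-SVP in the gas phase. Its shift is plain too: going from B3LYP-D3(BJ)/def2-SVP to M06-2X/6-311+G(d,p)//B3LYP-D3(BJ)/def2-SVP, in electronic energy in the gas phase, raises the barrier, counted from the separated molecules, by 5.0 kcal/mol. For the two sides we have a reaction energy in electronic energy between the separate, relaxed molecules of the two sides at M06-2X/6-311+G(d,p)//B3LYP-D3(BJ)/def2-SVP in the gas phase that comes to -37.9 kcal/mol.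

The second is ωB97X-D/6-311+G(d,p), which gives a barrier of 16.9 kcal/mol in electronic energy above the separated molecules at ωB97X-D/6-311+G(d,p)//B3LYP-D3(BJ)/def2-SVP in the gas phase. For this one, going from B3LYP-D3(BJ)/def2-SVP to ωB97X-D/6-311+G(d,p)//B3LYP-D3(BJ)/def2-SVP, in electronic energy in the gas phase, raises the barrier, counted from the separated molecules, by 5.0 kcal/mol. The step as a whole ends with a reaction energy in electronic energy between the separate, relaxed molecules of the two sides at ωB97X-D/6-311+G(d,p)//B3LYP-D3(BJ)/def2-SVP in the gas phase that comes to -39.4 kcal/mol.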